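`N[C@@H:3]1[O:2][C:6](=O)[CH2:7]1`

Look at the groups on the reacting atoms as you read the drawing, an amino group on C3 and a carbonyl oxygen on C6: `N[C@@H:3]1[O:2][C:6](=O)[CH2:7]1>>N[CH:3]=[O:2].O=[C:6]=[CH2:7]`. In this step, as in every member of its class, a carbon-carbon bond breaks, a carbon-oxygen bond breaks, a carbon-carbon single bond becomes a double bond and a carbon-oxygen single bond becomes a double bond; the members are steps that start from one molecule, all from two public data sets and recomputed here. The class takes in which changing bonds share an atom and leaves out all else in a structure; in size the members go up to 9 non-hydrogen atoms. What are you looking at? The reactant is a lactone with a ring of four atoms, running C3, O2, C6, C7. C3 also bears one hydrogen. O2 is the ring oxygen, bonded to C3 and to C6. C6 is the carbonyl carbon of the ester group, and C7 is a methylene carbon between C6 and C3. Which bonds go? C3-C7 breaks, and C6-O2 breaks, so one molecule comes apart into two. What does each fragment become? C3-O2 rises to a double bond, and that fragment is formamide, with C3 bearing the amino group, its hydrogen and O2 as a new carbonyl oxygen. C7-C6 rises to a double bond, and that fragment is ketene, with C6 bearing its carbonyl oxygen and C7 its two hydrogens. At the saddle point the reacting atoms form a ring of four atoms. Barriers from the minimum at the reactant end of the path, in electronic energy, in the gas phase, on geometries optimised at B3LYP-D3(BJ)/def2-SVP. +1.1 kcal/mol: by so much this step's barrier moves from M06-2X/def2-TZVP, 42.2 kcal/mol, to ωB97M-V/def2-TZVP, 43.3 kcal/mol. Eight of ten of the 99 steps of its class computed alike show a move between -1.5 kcal/mol and +0.7 kcal/mol, with a median of -0.9 kcal/mol: this step lies over the upper end of that span. The class's median move, -0.9 kcal/mol, is smaller than the allowance, so it is the allowance that counts; take the barrier at M06-2X/def2-TZVP of a next step computed alike and add the median of its class; the barrier at ωB97M-V/def2-TZVP should lie within 1.6 kcal/mol of that: it held in eight of ten or more of these steps. If nothing is added, this step's barrier at M06-2X/def2-TZVP is 1.1 kcal/mol off the one at ωB97M-V/def2-TZVP; with the median added the sum reads 41.3 kcal/mol and misses by 2.0 kcal/mol: outside the allowance; on this step the median added makes the miss larger, not smaller. This step belongs to the 99 steps counted.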